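`CO[C:9](=[CH2:4])[N-:3][N+:1]#[C:6]c1ccoc1`

A: One group changes between these two reactions. C6 carries a 3-furyl ring in `[CH2:4]=[C:9]([N-:3][N+:1]#[C:6]c1ccoc1)OC` and a 4-fluorophenyl ring in `C=C([N-][N+]#Cc1ccc(F)cc1)OC`, and every other atom stays as it is.

B: Where does C6 stand relative to the bonds that change? Show me the step.

A: For the 3-furyl member the step is `CO[C:9](=[CH2:4])[N-:3][N+:1]#[C:6]c1ccoc1>>CO[C:9]1=[N:3][N:1]=[C:6](c2ccoc2)[CH2:4]1`. The methylene end, C4, attacks C6, and C6-C4 forms. In the drawing, C9-C4 drops to a single bond, N1-C6 drops from a triple to a double bond and N3-C9 rises to a double bond. The product `COC1=NN=C(c2ccoc2)C1` holds a five-membered ring. The group therefore sits directly on an atom that gains a bond, with no atom between it and the reacting centre.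

B: That leaves three questions. What does the swap do to the barrier? Does it move anything at the saddle point? And does it reach the far end of the step?

A: Barrier first. Here the level is ωB97M-V/def2-TZVP//B3LYP-D3(BJ)/def2-SVP in the gas phase, energies are told in electronic energy and a barrier is measured from the reactant at its lowest located minimum, save where something else is named. In the calculation, from the 4-fluorophenyl member to the 3-furyl member the barrier in electronic energy above the reactant at its lowest located minimum at ωB97M-V/def2-TZVP//B3LYP-D3(BJ)/def2-SVP in the gas phase goes down by 1.5 kcal/mol, from 11.5 kcal/mol to 10.0 kcal/mol. For the bonds, by bond order is meant the Wiberg bond order in the IAO basis, at B3LYP-D3(BJ)/def2-SVP.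

B: The group stands on C6. The next bond to ask about is C6-C4. What do the two saddle points have to say about it, in distance and in progress?

A: Computed side by side, the two members are about the same in the C6-C4 distance and the share of its change in bond order that C6-C4 has made, all at the transition state.

B: And where does each saddle point lie on its path?

A: Between the two ends, the transition state is early in both members.

B: Then the far end. What does each member come to once the ring has closed?

A: At the end of the step, the reaction energy in electronic energy between the reactant and the product, each at its lowest located minimum at ωB97M-V/def2-TZVP//B3LYP-D3(BJ)/def2-SVP in the gas phase for the 4-fluorophenyl member, -56.0 kcal/mol, and that for the 3-furyl member, -56.9 kcal/mol, are about the same.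

B: Now the same pair of barriers at the level of the geometries.

A: There, the barrier in electronic energy above the reactant at its lowest located minimum at B3LYP-D3(BJ)/def2-SVP in the gas phase for the 4-fluorophenyl member, 14.6 kcal/mol, is higher than that for the 3-furyl member, 13.2 kcal/mol.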